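In the nitrone `C/[CH:2]=[N+:8](/C)[O-:4]`, C2 carries a methyl group and one hydrogen, N8 carries a methyl group and the formal positive charge, and O4 carries the formal negative charge. The alkyne `[CH:3]#[CH:7]` has one hydrogen on each of C3 and C7 and no other group. The whole step is drawn as `C/[CH:2]=[N+:8](/C)[O-:4].[CH:3]#[CH:7]>>C[C@@H:2]1[N:8](C)[O:4][CH:7]=[CH:3]1`. The step drawn here, read from left to right, is a 1,3-dipolar cycloaddition of a nitrone to an alkyne. Two bonds form, C2-C3 and O4-C7, and a ring of five atoms closes through C2, N8, O4, C7 and C3. C2-N8 drops to a single bond, C3-C7 drops to a double bond, and C2 becomes a ring carbon bearing its methyl group and one hydrogen.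

The forecaster reasoned that the linear alkyne had to bend at both ends in the transition state. It reasoned that this alkyne carried no activating group, and it expected a barrier above that of an electron-poor alkene. The forecaster expected a clearly negative reaction energy because two pi bonds were traded for two sigma bonds. It judged that an alkene partner would release less energy because the alkyne kept a full double bond in the ring. It thought that the nitrogen-oxygen single bond in the new ring would temper this release.

How high is the climb to the saddle point? What follows is electronic energy at ωB97M-V/def2-TZVP on geometries from B3LYP-D3(BJ)/def2-SVP in the gas phase, with each barrier counted from the separated molecules, wherever nothing else is named. The saddle point presents a barrier of 14.5 kcal/mol in electronic energy above the separated molecules at ωB97M-V/def2-TZVP//B3LYP-D3(BJ)/def2-SVP in the gas phase. Concerning that height, the blind forecast of 17.0 kcal/mol for the barrier in electronic energy above the separated molecules at ωB97M-V/def2-TZVP//B3LYP-D3(BJ)/def2-SVP in the gas phase lies 2.5 kcal/mol over the calculated value.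

Other levels can be applied to the same structures. One set of structures, the saddle point and the minima on both sides as optimised at B3LYP-D3(BJ)/def2-SVP, gives a barrier in electronic energy above the separated molecules in the gas phase of 9.6 kcal/mol at B3LYP-D3(BJ)/def2-SVP, 15.3 kcal/mol at M06-2X/def2-TZVP, 15.5 kcal/mol at ωB97X-D/6-311+G(d,p) and 14.5 kcal/mol at ωB97M-V/def2-TZVP. Each shift can then be read against the geometry's own level. Set against B3LYP-D3(BJ)/def2-SVP, M06-2X/def2-TZVP//B3LYP-D3(BJ)/def2-SVP raises the barrier, counted from the separated molecules, by 5.7 kcal/mol; both barriers are in electronic energy in the gas phase. Next in the comparison, set against B3LYP-D3(BJ)/def2-SVP, ωB97X-D/6-311+G(d,p)//B3LYP-D3(BJ)/def2-SVP raises the barrier, counted from the separated molecules, by 5.9 kcal/mol; both barriers are in electronic energy in the gas phase.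

Where does the step lead? The step ends with a reaction energy that comes to -41.6 kcal/mol in electronic energy between the minima at the two ends of the path at B3LYP-D3(BJ)/def2-SVP in the gas phase. The calculation gives a reaction energy that comes to -43.4 kcal/mol in electronic energy between the minima at the two ends of the path at ωB97M-V/def2-TZVP//B3LYP-D3(BJ)/def2-SVP in the gas phase. The ring closure also has a reaction energy that comes to -49.1 kcal/mol in electronic energy between the separate, relaxed molecules of the two sides at ωB97M-V/def2-TZVP//B3LYP-D3(BJ)/def2-SVP in the gas phase. The blind forecast of -42.0 kcal/mol for the reaction energy in electronic energy between the separate, relaxed molecules of the two sides at ωB97M-V/def2-TZVP//B3LYP-D3(BJ)/def2-SVP in the gas phase lies 7.1 kcal/mol over the calculated value.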